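The forecaster thought at once of a four-membered ring falling apart. I take the same structures and read them myself. The reactant is `C[CH:4]1[CH2:8][C:9](=O)[CH2:6]1`. The products are `C[CH:4]=[CH2:6]` and `O=[C:9]=[CH2:8]`. The ring as drawn has four carbons, with a methyl group on C4 and the carbonyl oxygen on C9. C4-C8 breaks. C9-C6 breaks. In the products C4-C6 is drawn double, and so is C8-C9.

Now the forecast, retold before any number. The forecaster reasoned that the two breaking bonds would be unequally stretched at the saddle point. It expected C4-C8 to be the much longer one. The forecaster argued that cleavage there would leave a centre at C4 supported by the methyl group. It reasoned that C8 would take on enolate-like character next to the carbonyl group. C9-C6 should be only moderately lengthened, because the forecaster pictured the acyl carbon keeping its grip on the methylene carbon. For the barrier, the forecaster assumed an energy cost of the cleavage and would stack the barrier of the back reaction upon it. It expected the functional and the small basis to take something off that value. For the look of the saddle point, the forecaster reasoned that one bond would be almost gone and the other partly gone in a step that costs energy. It concluded that the transition state would be late.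

The energies at B97-D3/def2-mSVP are electronic energies in the gas phase, each side as the set optimised it, the molecules of a side together as one complex: the energies and the saddle point come from the data set of Grambow, Pattanaik and Green, which checked that the motion of the imaginary mode fits the bonds that change and reports no path followed down from the saddle point. Ours, at B3LYP-D3(BJ)/def2-SVP on the set's geometries, are the bond orders (Wiberg, IAO basis), the IAO charges and any energy named at that level.

I begin with the ring in the reactant. The optimised structure has C4-C8 at 1.57 Å in the reactant and C9-C6 at 1.54 Å. Two ordinary ring bonds, then. I move to the saddle point, where the reacting atoms form a ring of four atoms. I ask about C4-C8. The calculation finds C4-C8 at 2.59 Å at the transition state. Against that number, the forecast of 2.40 Å for C4-C8 is 0.19 Å shorter than the calculated value. I commit to that and go to the other bond. The same structure shows C9-C6 at 1.68 Å. The forecast of 1.75 Å for C9-C6 is 0.07 Å longer than the calculated value and counts as a hit.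

Lengths are one measure. Bond orders are the other. I find a bond order of 0.33 for C4-C8 and a bond order of 0.71 for C9-C6. The two bonds that gain order show a bond order of 1.21 for C4-C6 and a bond order of 1.40 for C8-C9. How far has each breaking bond come? In shares: C4-C8 has made 67% of its change in bond order, and C9-C6 has made 27% of its change in bond order. I also want one figure for both, and the two breaking bonds have made 47% of their change in bond order on average. On the position of the saddle point, the blind forecast that the transition state would be late does not hold: the transition state is central.

A glance at the charges, reactant beside saddle point. C8 carries -0.32 e on C8 in the reactant and -0.39 e on C8 at the transition state. C4 carries -0.09 e on C4 in the reactant and 0.01 e on C4 at the transition state. I note them and move on.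

Last, the energies. For the step as a whole I have a reaction energy that comes to 18.7 kcal/mol. The way back has a reverse barrier of 20.1 kcal/mol above the products' complex. That leaves the forward climb. The cleavage of the ring has a barrier of 38.8 kcal/mol above the reactant. Here the blind forecast of 48.0 kcal/mol for the barrier lies 9.2 kcal/mol over the calculated value.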